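`CC1(C)C=Cc2c(ccc([C@]3([OH:3])COc4cc(O)cc(O)c4C3=O)c2O)O1.CN(C)c1cc[n+:2]([C:4](C)=O)cc1.CC(C)C(=O)[O-:5]`

I start with O3-C4, H3-O5, C4-N2 and O3-H3, the labelled bonds in this drawing: `CC1(C)C=Cc2c(ccc([C@]3([OH:3])COc4cc(O)cc(O)c4C3=O)c2O)O1.CN(C)c1cc[n+:2]([C:4](C)=O)cc1.CC(C)C(=O)[O-:5]>>CC1(C)C=Cc2c(ccc([C@]3([O:3][C:4](C)=O)COc4cc(O)cc(O)c4C3=O)c2O)O1.CC(C)C(=O)[OH:5].CN(C)c1cc[n:2]cc1`. O3-C4 and H3-O5 have to form, and C4-N2 and O3-H3 have to break. The step is an acyl transfer from an acyl pyridinium ion to an alcohol, with a carboxylate taking the proton.

Now the partners. O3 is the hydroxyl oxygen on a carbon of a six-membered ring in the substrate. That carbon carries no hydrogen: its neighbours are O3, a benzene ring, a methylene and a ketone carbon. Three phenol hydroxyls also sit on the substrate's benzene rings, and none of them bears a label. C4 is the acetyl carbon of the acetyl dimethylaminopyridinium, bonded to N2, which has the formal positive charge. O5 is an oxygen of the isobutyrate, with the formal negative charge. On the product side, C4 belongs to an acetyl group on O3, the former H3 sits on O5 of a neutral acid, and N2 belongs to a neutral pyridine that keeps its dimethylamino group.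

Two practical questions come up at the transition state. Where is H3: on O3, on O5, or between the two? And how close is O3 to C4, and what has become of C4-N2?

The saddle point shows lengths of 2.05 Å for O3-C4 and 1.06 Å for H3-O5 and 1.52 Å for C4-N2 and 1.43 Å for O3-H3 at the saddle point. For comparison, the reactant side has C4-N2 at 1.46 Å at the reactant end of the path and an O3-H3 distance of 1.00 Å at the start of the path. The product side has O3-C4 measuring 1.37 Å at the end of the path and an H3-O5 distance of 0.98 Å at the path's product end.

Distances are one way to read the saddle point, and bond orders are the other. GFN2-xTB supplied the bond orders, of Wiberg's kind. Around C4 the saddle point has a bond order of 0.29 for O3-C4 in the transition structure and a bond order of 0.84 for C4-N2. Around H3 it has a bond order of 0.18 for O3-H3 and a bond order of 0.65 for H3-O5.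

Now the cost: how large is the barrier, and where does the step end? Both energies and geometries rest on a neural network potential named OrbMol v2. The potential approximates ωB97M-V with def2-TZVPD. A small network trained on similar steps at the potential's target DFT level corrected each electronic energy. Barriers are counted from the starting minimum, in gas-phase electronic energy; at the reactant end the molecules form a single complex. The computation returns a 6.2 kcal/mol barrier. Next comes a reaction energy of -9.4 kcal/mol from start to end of the path, with the products together as one complex. The barrier counts from a single conformer and arrangement of the partners, and a lower one may exist. The electronic energies contain no zero-point energy, while a hydrogen moves in this step. Not drawn is a hydrogen bond at all three points, from a hydroxyl hydrogen that stays on its atom to an oxygen (two bonds from O5). The path ends with the pyridine off the carbon, and a shallow adduct in between cannot be ruled out at the reference level.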